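Frontier orbitals first, since these are what I can line up before touching any geometry. Partner A is `[CH:9]#[N+:2][NH-:8]`, which bears N2, N8 and C9, and partner B is `CCS(=O)(=O)[C:3]#[N:1]`, which bears N1 and C3. On the first molecule the calculation places the HOMO of partner A at -6.5 eV at B3LYP-D3(BJ)/def2-SVP and the LUMO of partner A at -0.7 eV at B3LYP-D3(BJ)/def2-SVP. Partner B has the HOMO of partner B at -9.1 eV at B3LYP-D3(BJ)/def2-SVP and the LUMO of partner B at -1.2 eV at B3LYP-D3(BJ)/def2-SVP. Which occupied orbital faces which empty one across the smaller gap? The gap from the HOMO of partner B to the LUMO of partner A at B3LYP-D3(BJ)/def2-SVP, 8.4 eV, is larger than the gap from the HOMO of partner A to the LUMO of partner B at B3LYP-D3(BJ)/def2-SVP, 5.3 eV.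

Now the drawn reaction, read from left to right: `[CH:9]#[N+:2][NH-:8].CCS(=O)(=O)[C:3]#[N:1]>>CCS(=O)(=O)[c:3]1[nH:8][n:2][cH:9][n:1]1`. As drawn, from left to right, this step is a 1,3-dipolar cycloaddition of a nitrile imine to a nitrile.

Reading the labels, two bonds form: C9-N1 and N8-C3. The product as drawn holds a five-membered ring. N2 stands between C9 and N8 in partner A, and C9 and N8 each carry one hydrogen. C3 carries the ethylsulfonyl group. C9-N2 and N1-C3 are both drawn as triple bonds in the reactants. Open questions for the saddle point: how long are the two new bonds there, how far has each one come, and where between reactants and product does the structure lie?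

The optimised saddle point has a single imaginary frequency of 301i cm-1. For the new bonds, N8-C3 at the transition state, 2.06 Å, is shorter than C9-N1, 2.43 Å. For scale, the finished ring has C9-N1 measuring 1.36 Å at the product end of the path and N8-C3 measuring 1.35 Å. Next, how far has each bond come? Bond orders are Wiberg bond orders in the IAO basis and charges are IAO charges, at B3LYP-D3(BJ)/def2-SVP. The bond order of N8-C3 at the transition state, 0.31, is larger than that of C9-N1, 0.19. In terms of progress, C9-N1 has made 13% of its change in bond order at the transition state, and N8-C3 has made 22% of its change in bond order. The two bonds drawn as triple bonds stand at a bond order of 2.25 for C9-N2 and a bond order of 2.60 for N1-C3. Which way has charge moved by this point? Partner A has given up 0.20 e of charge at the transition state, and partner B has taken up 0.20 e of charge at the transition state. Where does all this place the structure on the path? This is an early transition state, and the path has a single stage.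

On to energies. The level is ωB97M-V/def2-TZVP//B3LYP-D3(BJ)/def2-SVP in the gas phase and the energies are given in electronic energy, unless something else is named; a barrier is counted from the complex of the two partners. What does it cost to bend each partner into its saddle-point shape? The electronic distortion energy of partner B at B3LYP-D3(BJ)/def2-SVP in the gas phase, 4.9 kcal/mol, is smaller than that of partner A, 11.8 kcal/mol. Against that cost stands an electronic interaction energy of -19.5 kcal/mol between the two distorted partners at the transition state at B3LYP-D3(BJ)/def2-SVP in the gas phase. How high is the climb itself? The calculation arrives at a barrier in electronic energy above the complex of the two partners at ωB97M-V/def2-TZVP//B3LYP-D3(BJ)/def2-SVP in the gas phase that comes to 6.0 kcal/mol. And where does the step end? At the far side of the path comes a reaction energy of -89.1 kcal/mol in electronic energy between the minima at the two ends of the path at ωB97M-V/def2-TZVP//B3LYP-D3(BJ)/def2-SVP in the gas phase.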